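Question: how does the acid `O=C(O)/C=N\O` lose carbon monoxide, in what sequence do its bonds change, and how high is the barrier?

Start with the drawn structure, `O/N=[CH:1]\[C:3](=[O:6])[OH:4]`. C1 carries one hydrogen, is doubly bonded to the oxime nitrogen, and is singly bonded to the carboxyl carbon C3. C3 in turn bears the carbonyl oxygen O6 and the hydroxyl oxygen O4. The products are `[O+:6]#[C-:3]` and `O/N=[CH:1]\[OH:4]`. Reading one side against the other, C3-C1 breaks, C3-O4 breaks, and C1-O4 forms. The hydroxyl group thus moves from C3 to the neighbouring C1, and C3 leaves with O6. The reacting atoms C1, C3 and O4 form a ring of three atoms at the transition state.

What would one expect from these structures alone? The forecaster reasoned that the shift has no acidic or basic helper and should pass through a tight three-centre arrangement. It reasoned that cutting a carbon-carbon and a carbon-oxygen bond at one carbon should be costly, and that the oxime group should give some relief only. From this the forecaster inferred a barrier of the kind it thought usual for unassisted hydroxyl shifts with loss of carbon monoxide. For the sequence, the forecaster argued that C3 would pull away from its neighbours, that C3-O4 would weaken before C1-O4 forms, and that O4 would bind to C1 only once pushed into the bridging position. The forecaster pictured a transition state with carbon monoxide almost detached, which should place it late on the path. It expected the motion to divide into a stage of breaking and a stage of O4 settling onto C1.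

Now follow the path itself. On conventions, what follows is electronic energy at B3LYP-D3(BJ)/def2-SVP in the gas phase wherever nothing else is named, with each barrier counted from the minimum at the reactant end of the path, and the bond orders are of Wiberg's kind, in the IAO basis. The place to begin is the reactant end, where the thing to look at is the distance from O4 to C1 beside the two bonds that C3 will give up: 1% into the stretch of the path in which the bonds change, the electronic energy at B3LYP-D3(BJ)/def2-SVP in the gas phase stands at 14.7 kcal/mol above the minimum at the reactant end of the path; C1-O4 is 2.25 Å long (bond order 0.03), C3-C1 is 1.51 Å long (0.93), C3-O4 is 1.37 Å long (1.03).

Next, look at the same three contacts at the top of the profile. In the calculation the transition state lies at 52% of the stretch of the path in which the bonds change. There O4 bridges the two carbons: 52% into the stretch of the path in which the bonds change, the electronic energy at B3LYP-D3(BJ)/def2-SVP in the gas phase stands at 79.4 kcal/mol above the minimum at the reactant end of the path; C1-O4 is 1.70 Å long (bond order 0.51), C3-C1 is 1.54 Å long (0.86), C3-O4 is 1.87 Å long (0.44).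

The climb comes out as a 79.4 kcal/mol barrier in electronic energy above the minimum at the reactant end of the path at B3LYP-D3(BJ)/def2-SVP in the gas phase. A single-point energy on the same geometries yields a 78.0 kcal/mol barrier in electronic energy above the minimum at the reactant end of the path at ωB97M-V/def2-TZVP//B3LYP-D3(BJ)/def2-SVP in the gas phase. On the height, the blind forecast of 62.0 kcal/mol for the barrier in electronic energy above the minimum at the reactant end of the path at B3LYP-D3(BJ)/def2-SVP in the gas phase lies 17.4 kcal/mol under the calculated value.

Do the two bonds at C3 give way one after the other? For this pair, along the path C3-O4 changes before C3-C1. As for the pair of bonds to O4, the blind forecast that C3-O4 would change before C1-O4 along the path has the numbers leaning in its favour: the bond orders at the transition state put C3-O4 ahead, though the lead is not wide enough on every measure for a firm call.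

Where the saddle point stands among the bond changes is the next matter: the forecast that the transition state would be late does not hold: judged by how far the bond changes have come, the transition state is early.

The forecast that the path would run in two stages does not hold: along the path the bonds change in one stage.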